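I start from the drawing, `CC(=O)/[CH:1]=[N+:3](/C)[O-:9].CC(=O)[C:7](C)=[CH2:2]>>CC(=O)[C@H:1]1[N:3](C)[O:9][CH2:2][C@:7]1(C)C(C)=O`. C1 carries an acetyl group and one hydrogen, and it is double-bonded to N3. N3 carries a methyl group and O9. The formal charges are plus on N3 and minus on O9. On the alkene side, C7 carries an acetyl group and a methyl group, and C2 is a methylene end double-bonded to C7. I pair the ends now. Two bonds must form: C1-C7 and O9-C2. C1-N3 drops to a single bond, and C7-C2 drops to a single bond. The product holds a five-membered ring of C1, N3, O9, C2 and C7. As drawn, from left to right, this step is a 1,3-dipolar cycloaddition of a nitrone to an alkene.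

I have one saddle point and the minima on both sides, all optimised at B3LYP-D3(BJ)/def2-SVP. Every other level is a single point on those geometries. Two questions stay open. How high is the barrier at each level? How far does each barrier stand from the one at the geometry's own level?

Unless something else is named, an energy here is an electronic energy at B3LYP-D3(BJ)/def2-SVP in the gas phase and a barrier is counted from the separated molecules. I begin with a barrier that comes to 4.1 kcal/mol in electronic energy above the separated molecules at B3LYP-D3(BJ)/def2-SVP in the gas phase. Next comes a barrier that comes to 15.9 kcal/mol in electronic energy above the separated molecules at B3LYP/6-31G(d)//B3LYP-D3(BJ)/def2-SVP in the gas phase. I write down a barrier that comes to 6.6 kcal/mol in electronic energy above the separated molecules at M06-2X/6-311+G(d,p)//B3LYP-D3(BJ)/def2-SVP in the gas phase. Beside it stands a barrier that comes to 9.2 kcal/mol in electronic energy above the separated molecules at M06-2X/def2-TZVP//B3LYP-D3(BJ)/def2-SVP in the gas phase. The remaining single point gives a barrier that comes to 11.9 kcal/mol in electronic energy above the separated molecules at ωB97X-D/def2-TZVP//B3LYP-D3(BJ)/def2-SVP in the gas phase.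

Now the product end of the step. How does it lie against the reactants? I begin again with a reaction energy of -23.2 kcal/mol in electronic energy between the separate, relaxed molecules of the two sides at B3LYP-D3(BJ)/def2-SVP in the gas phase. Next comes a reaction energy of -13.2 kcal/mol in electronic energy between the separate, relaxed molecules of the two sides at B3LYP/6-31G(d)//B3LYP-D3(BJ)/def2-SVP in the gas phase. I write down a reaction energy of -30.0 kcal/mol in electronic energy between the separate, relaxed molecules of the two sides at M06-2X/6-311+G(d,p)//B3LYP-D3(BJ)/def2-SVP in the gas phase. Beside it stands a reaction energy of -27.2 kcal/mol in electronic energy between the separate, relaxed molecules of the two sides at M06-2X/def2-TZVP//B3LYP-D3(BJ)/def2-SVP in the gas phase. The remaining single point gives a reaction energy of -24.7 kcal/mol in electronic energy between the separate, relaxed molecules of the two sides at ωB97X-D/def2-TZVP//B3LYP-D3(BJ)/def2-SVP in the gas phase.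

Back to the barrier, and to my second question. I keep the same order of levels. From B3LYP-D3(BJ)/def2-SVP to B3LYP/6-31G(d)//B3LYP-D3(BJ)/def2-SVP the barrier, counted from the separated molecules, rises by 11.8 kcal/mol; both barriers are in electronic energy in the gas phase. Next, from B3LYP-D3(BJ)/def2-SVP to M06-2X/6-311+G(d,p)//B3LYP-D3(BJ)/def2-SVP the barrier, counted from the separated molecules, rises by 2.5 kcal/mol; both barriers are in electronic energy in the gas phase. Then, from B3LYP-D3(BJ)/def2-SVP to M06-2X/def2-TZVP//B3LYP-D3(BJ)/def2-SVP the barrier, counted from the separated molecules, rises by 5.1 kcal/mol; both barriers are in electronic energy in the gas phase. I close with the remaining level: from B3LYP-D3(BJ)/def2-SVP to ωB97X-D/def2-TZVP//B3LYP-D3(BJ)/def2-SVP the barrier, counted from the separated molecules, rises by 7.8 kcal/mol; both barriers are in electronic energy in the gas phase.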